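Which bonds have to be made and broken in `CCC(=O)[N-:9][N+:6](C)=[CH2:5].Cl[C:1]#[CH:7]>>CCC(=O)[N:9]1[N:6](C)[CH2:5][CH:7]=[C:1]1Cl`, and what sits at the reacting atoms?

As drawn, from left to right, this step is a 1,3-dipolar cycloaddition of an azomethine imine to an alkyne.

The bonds to be made are C5-C7 and N9-C1, and no bond breaks outright. C5-N6 drops to a single bond, and C7-C1 drops to a double bond. The azomethine imine `CCC(=O)[N-:9][N+:6](C)=[CH2:5]` has C5 as a methylene end with two hydrogens, double-bonded to N6, which bears the formal positive charge and a methyl group. N6 is bonded to N9, which bears the formal negative charge and a propanoyl group, whose carbonyl carbon is attached to N9 and carries an ethyl group. The alkyne `Cl[C:1]#[CH:7]` has two carbons: C1 bears chlorine and C7 bears hydrogen. The product `CCC(=O)[N:9]1[N:6](C)[CH2:5][CH:7]=[C:1]1Cl` is a neutral molecule with a five-membered ring of N9, N6, C5, C7 and C1, and its chlorine stands on the ring double bond, on the carbon attached to the acylated N9.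

A solvent model enters by single points alone, on the geometries optimised in the gas phase; every barrier is taken from the separated molecules; all barriers rest on electronic energies from B3LYP-D3(BJ)/def2-SVP. From the gas phase to a conductor-like polarizable continuum model of acetonitrile this step's barrier goes from 5.8 kcal/mol to 7.3 kcal/mol, a shift of +1.5 kcal/mol with the change of medium. Looking at all 187 counted steps of this class, the median shift of the barrier is +3.1 kcal/mol; eight of ten lie between +1.7 kcal/mol and +5.7 kcal/mol; this step, itself counted, lies below that span. If a further step of this class is in question, add 3.1 kcal/mol to its barrier in the gas phase to estimate the one in the conductor-like model of acetonitrile; that estimate has a margin of 2.6 kcal/mol, the farthest that the span runs from its median; what the margin covers is the shift's spread among the counted steps, not a model's error; the margin of this class is larger than half of its median shift (2.6 kcal/mol against 3.1 kcal/mol): in eight of ten counted steps the barrier shifts the same way, by +1.7 kcal/mol at one end and +5.7 kcal/mol at the other. Taking this step as the case, 5.8 kcal/mol plus 3.1 kcal/mol is 8.9 kcal/mol, and the calculation in the conductor-like model of acetonitrile has 7.3 kcal/mol, and that leaves 1.6 kcal/mol, inside the margin; without the 3.1 kcal/mol of the rule the gap is 1.5 kcal/mol, the smaller of the two: here the 3.1 kcal/mol takes the estimate further off; a step past the span's end nearer the median may still be inside the margin, which goes by the longer side.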